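Groups on and next to the reacting atoms, read off the drawing: `CC(=O)OC[C:9](/[CH:3]=[N:8]/C)=[N+:7]=[N-:1]>>CC(=O)OC[c:9]1[cH:3][n:8](C)[n:1][n:7]1`. On the left, C9 is the carbon of the diazo unit. It carries an acetoxymethyl group, a methylene linked through oxygen to an acetyl group, and its other carbon neighbour is C3. C3 is the imine carbon: it bears one hydrogen and is double-bonded to N8. N8 carries a methyl group. The diazo chain runs from C9 through N7 to N1. N7 has the formal plus charge, and N1, the terminal nitrogen, has the formal minus charge and bears no substituent. Counting along the backbone gives N8, C3, C9, N7, N1: five atoms in a row, with the imine nitrogen at one end and the terminal diazo nitrogen at the other. Both ends belong to one molecule, and no second reactant appears on the left.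

The step drawn here, read from left to right, is a ring closure of an alpha-diazoimine to a 1,2,3-triazole.

Now the bonds. N8-N1 forms, and this new bond joins the two ends of the backbone and closes the ring. Nothing is drawn as breaking: no atom leaves, and both sides have the same atoms. On the right stands a five-membered ring of two carbons and three nitrogens, with no formal charges left anywhere. Written with localised bonds, the ring shows what happens along the old backbone: C3-C9 gains double-bond character, and N8-C3 and C9-N7 each drop to a single bond. N7-N1 is a bond on both sides of the arrow, and on the right it lies inside the ring.

The substituents stay where they were. The methyl group stays on N8, which is now a ring nitrogen bonded to C3 and N1. The hydrogen stays on C3, now a ring carbon between N8 and C9. The acetoxymethyl group stays on C9, with its ester part outside the ring and untouched by the step. In the ring, N1 sits between N8 and N7, and N7 sits between N1 and C9; neither of these two nitrogens carries a group.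

Energies are electronic, at B3LYP-D3(BJ)/def2-SVP in the gas phase, counted from the minimum at the reactant end of the path; how far a bond has come means the share made of its change in Wiberg bond order between the path's two ends. The barrier comes to 6.1 kcal/mol, the reaction energy to -24.2 kcal/mol. The saddle point in numbers: N8-N1 2.32 Å (bond order 0.28). There the forming bond has come 19% of its way; in its class, 54 steps computed alike, the median is 20% and eight of ten lie between 16% and 23%: this step lies inside that span. Of these steps the half with a reaction energy of -22.4 kcal/mol or under has its saddle points at a median of 19%, the other half at 21%: in this class the bonds have come less far at the saddle points of the more downhill steps; this step is of the more downhill half. Three classes computed alike, in the order of their median reaction energies, each with that median and with the median of how far the bonds have come at its saddle points: 1,461 steps of the kind a 1,3-dipolar cycloaddition of a nitrile oxide to an alkene: -34.6 kcal/mol, 26%; this step's own class, 54 steps: -22.4 kcal/mol, 20%; 74 steps of the kind a loss of dinitrogen from a 2,5-disubstituted tetrazole to a nitrile imine: +20.4 kcal/mol, 68%. At the more reliable ωB97M-V/def2-TZVP the median reaction energy for the 1,3-dipolar cycloaddition of a nitrile oxide to an alkene would be about -45 kcal/mol in place of -34.6 kcal/mol.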